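How high is the barrier in a ring that carries two amide groups of unequal size? The case is this compound: `c1cc(c(cc1)C(=O)[N:8](CC)[C@@H:2]1[CH2:1][CH2:3][CH2:5][C@H:4]([NH:7]C(=O)C)[CH2:6]1)OCc1ccccc1`. Its moving part is the ring C2-C1-C3-C5-C4-C6, which closes through the bond from C6 to C2. The motion is a cyclohexane ring leaving its chair. N8 on C2 carries an ethyl group and a benzoyl group with a benzyloxy group at its ortho position, while N7 on C4 carries an acetyl group and one hydrogen. A neural network potential named OrbMol v2 yielded energies and geometries.

The forecaster noted that C2 and C4 are both bonded to C6 and that their groups form a cis pair, with both resting comfortably equatorial at the start. Leaving the chair was therefore taken to cost the ordinary ring price of torsional eclipsing at the half-chair-like crest, plus a small charge from the substituents. The tertiary amide on N8 was judged to crowd C2 and to press on the neighbouring ring hydrogens as the torsions there flattened, while the acetamide on N7 was thought to add little. If the path flexed mainly away from C2, the forecaster reasoned, much of that penalty could be avoided, and the barrier was placed only slightly above that of the parent ring. For the twist-boat, the forecaster allowed some strain from groups forced into isoclinal or partly axial positions. Against this stood a possible attraction in the gas phase between the hydrogen on N7 and the carbonyl oxygen on N8, together with relaxation of the flexible side chains. These effects were held roughly to cancel, which put the end point slightly below the parent value and well beneath the barrier.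

The potential mimics ωB97M-V with def2-TZVPD. In the chair, N8 on C2 is equatorial and N7 on C4 is equatorial. The ring begins as a chair and ends as a twist-boat. The scale is gas-phase electronic energy, from the first minimum, if nothing else is said. The calculation gives a barrier of 11.2 kcal/mol in electronic energy. The barrier is that of a single starting conformer. The guess for the barrier in electronic energy, 10.8 kcal/mol, proved 0.4 kcal/mol too low. With vibrations counted, the profile gives a barrier of 11.2 kcal/mol in free energy at 298 K, low modes after Grimme. At the top the ring's puckering amplitude comes to 0.61 Å; it is 0.58 Å in the chair and 0.81 Å in the twist-boat. The second minimum sits 6.6 kcal/mol above the first in electronic energy. The guess for the end minus the start in electronic energy, 5.6 kcal/mol, proved 1.0 kcal/mol too low. In free energy at 298 K, end minus start is 6.5 kcal/mol. The profile also holds 4.6 kcal/mol in electronic energy for the reverse step. This is the first leg of a ring inversion; the way on to the other chair was not computed.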